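The bonds to make and break stand in `O=CC/[C:7]([CH2:3]C=O)=[O+:8]/[O-:1]>>O=CC/[C:7](=[CH:3]\C=O)[O:8][OH:1]`: H3-O1 forms and H3-C3 breaks. As drawn, from left to right, this step is a 1,4-shift of a hydrogen from the syn alkyl group of a carbonyl oxide to its end oxygen. The reactant `O=CC[C:7]([CH2:3]C=O)=[O+:8][O-:1]` is a carbonyl oxide built on C7. C7 carries O8 by a double bond, and O8 carries O1; O8 bears the formal positive charge and O1 the formal negative one. C7 has two carbon arms, each a methylene group capped by an aldehyde group. One of these methylene carbons is C3, which bears H3, another hydrogen and its aldehyde group. In the product `O=C/[CH:3]=[C:7](\CC=O)[O:8][OH:1]`, C7 bears a hydroperoxide group, with the former H3 on O1. C3-C7 rises to a double bond, C7-O8 drops to a single bond, and both formal charges are gone. C3 now bears one hydrogen and its aldehyde group. Both barriers are electronic energies in the gas phase, counted from the reactant at its lowest located minimum, on geometries from B3LYP-D3(BJ)/def2-SVP. This step's barrier reads 9.9 kcal/mol at B3LYP-D3(BJ)/def2-SVP and 11.6 kcal/mol at ωB97M-V/def2-TZVP, a move by +1.7 kcal/mol. Its class, 52 steps computed alike, has a median of +0.1 kcal/mol for that change, with eight of ten from -0.9 kcal/mol to +0.8 kcal/mol: this step lies over the upper end of that span. A small median move, +0.1 kcal/mol: the allowance is what to mind; take the barrier at B3LYP-D3(BJ)/def2-SVP of a next step computed alike and add the median of its class; the barrier at ωB97M-V/def2-TZVP should lie within 1.0 kcal/mol of that: eight of ten or more of the counted steps lay inside. This step's own barriers, 9.9 kcal/mol at B3LYP-D3(BJ)/def2-SVP and 11.6 kcal/mol at ωB97M-V/def2-TZVP, differ by 1.7 kcal/mol; adding the median gives 10.0 kcal/mol and leaves 1.6 kcal/mol: outside the allowance. This step is itself among the 52 steps counted.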